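`Cl[C:3]#[N+:6][N-:8]c1ccccc1.OC[C:5]#[CH:4]>>OC[c:5]1[n:8](-c2ccccc2)[n:6][c:3](Cl)[cH:4]1`

`Cl[C:3]#[N+:6][N-:8]c1ccccc1.CS[C:5]#[CH:4]>>CS[c:5]1[n:8](-c2ccccc2)[n:6][c:3](Cl)[cH:4]1`

One class holds both reactions shown: taken from left to right as drawn, either one is a 1,3-dipolar cycloaddition of a nitrile imine to an alkyne.

Both reactions have the same nitrile imine on the left-hand side: the chlorine-bearing carbon C3 is triply bonded to N6, and N6 is joined to N8, which carries the phenyl ring. N6 bears a formal positive charge and N8 a formal negative charge. The second molecule on the left-hand side is a terminal alkyne, with the triple bond C4-C5 and a hydrogen on C4. The right-hand side of each reaction is a single molecule, built on a five-membered ring of C3, C4, C5, N8 and N6. That ring has two bonds that the left-hand side lacks: C3-C4 and N8-C5. No bond between two atoms is gone. C3-N6 and C4-C5, triple on the left-hand side, are ring bonds on the right-hand side, and the two formal charges are gone. The one group that is changed stands on C5, an atom whose bonds change: a hydroxymethyl group, joined through its methylene carbon, in the hydroxymethyl member, and a methylthio group, joined through sulfur, in the methylthio member. On the right-hand side, that group stands on the ring carbon bonded to N8 and C4.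

For both members the reaction energy is taken between the separate, relaxed molecules of the two sides, right-hand side less left-hand side; neither the level nor the medium changes: each number is a reaction energy at B3LYP-D3(BJ)/def2-SVP in the gas phase; the structures of reactants and products were optimised once, at B3LYP-D3(BJ)/def2-SVP, and their harmonic frequencies come from that level too; lower means further towards the negative; at 1.0 kcal/mol or less apart, two reaction energies are too close to call; free energy is meant at 298.15 K, with each molecule as an ideal gas at 1 atm; a product that is one molecule has less free motion than the two reactants had, and only the free energy counts that loss of entropy. Taken in electronic energy, the reaction energy is -116.3 kcal/mol in the hydroxymethyl member's case and -112.7 kcal/mol in the methylthio member's; the difference comes to 3.6 kcal/mol, and the lower value belongs to the hydroxymethyl member. The hydroxymethyl member has a reaction energy of -95.9 kcal/mol in free energy, the methylthio member one of -93.3 kcal/mol, so that the hydroxymethyl member lies 2.6 kcal/mol lower. The methylthio member's reaction energy less the hydroxymethyl member's equals the energy of an exchange on paper, in which the methylthio member's reaction runs forwards and the hydroxymethyl member's backwards. The hydroxymethyl member's reaction energy shifts by +20.4 kcal/mol between electronic energy and free energy; the methylthio member's shifts by +19.4 kcal/mol; the difference between the two changes by 1.0 kcal/mol, from +3.6 kcal/mol to +2.6 kcal/mol. For 190 counted pairs from 199 reactions of the class, 0.5 kcal/mol is the median size of a difference's change, 19.4 kcal/mol that of a reaction energy's shift; in eight pairs out of ten the change is 1.0 kcal/mol or less; a lower member is named in electronic energy in 136 pairs; in free energy that member stays lower in 130, gives way in 1, and the call is too close in 5; this pair is one of the pairs counted for the class. For one more pair from the class, carry the difference in electronic energy over unchanged; eight times out of ten the difference in free energy lies within 1.0 kcal/mol of that; the lower member stays the lower in 130 of 136 pairs that can be ranked; a difference changes by 0.5 kcal/mol in the median, a reaction energy on its own shifts by 19.4 kcal/mol: at least twice as much; whether the harmonic treatment is right in itself, these counts do not say. The rule, applied to this pair, misses by 1.0 kcal/mol, within the 1.0 kcal/mol allowed; the ranking is the same both times: the hydroxymethyl member lies lower in electronic energy and in free energy.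

How often such an estimate holds was counted on some computed cases of the class; for further cases it may hold less often.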